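Bonds to make and break, read off `COC(=O)[C:4](C#N)=[N+:6]=[N-:3].OC[C:9]#[CH:5]>>COC(=O)[C@:4]1(C#N)[N:6]=[N:3][CH:5]=[C:9]1CO`: C4-C9 and N3-C5 are the new ones on the product side. The step drawn here, read from left to right, is a 1,3-dipolar cycloaddition of a diazo compound to an alkyne. On the left stands the diazo compound: C4 carries a methyl ester group and a cyano group and is double-bonded to N6, which holds the formal plus charge, while N3, at the end of the chain, holds the formal minus charge. The other partner is a terminal alkyne, with C9 triple-bonded to C5. C9 bears a hydroxymethyl group and C5 bears one hydrogen. Nothing is lost outright: no pair of atoms joined on the left comes apart on the right. C4-N6 drops to a single bond. C9-C5 is triple on the left and double on the right. The product is a neutral five-membered ring, running C4, N6, N3, C5, C9 and back to C4, with both formal charges gone. C4 now has four single bonds, to the ester carbon, the cyano carbon, N6 and C9, and the product is drawn with one configuration at that centre. The two levels differ in how the energy is computed, not in the structures: the geometries are those of B3LYP-D3(BJ)/def2-SVP; the energies are electronic, in the gas phase; by reaction energy is meant the difference between the separate, relaxed molecules of the two sides. For this step the calculation gives a reaction energy of -39.5 kcal/mol at M06-2X/def2-TZVP and of -45.0 kcal/mol at ωB97M-V/def2-TZVP: a shift of -5.5 kcal/mol. Over 479 counted steps of this class, the median shift is -5.3 kcal/mol, with eight of ten between -6.2 kcal/mol and -4.4 kcal/mol; this step, one of those counted, lies inside that span. With a further step of this class in hand, the class's rule gives that step's reaction energy at ωB97M-V/def2-TZVP as the one at M06-2X/def2-TZVP less 5.3 kcal/mol, allowing 0.9 kcal/mol, as far as that span reaches from the median; such a margin covers the move from one level to the other and says nothing of the error left at the second. Applied to this step, the rule turns -39.5 kcal/mol into -44.8 kcal/mol (less 5.3 kcal/mol), against -45.0 kcal/mol at ωB97M-V/def2-TZVP; the two values lie 0.2 kcal/mol apart, inside the margin.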